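In `C[C:2]#[N+:6][N-:7][C:5](C1CCC1)=[CH2:3]>>C[C:2]1=[N:6][N:7]=[C:5](C2CCC2)[CH2:3]1` the bond to be made is C2-C3, which joins the carbon bearing the methyl group to the methylene end of the molecule.

The step drawn here, read from left to right, is a 1,5-electrocyclisation of an N-vinyl nitrile imine.

No bond is broken outright in the drawn structures, and each of the remaining changes is a change of order. The reactant `[CH2:3]=[C:5]([N-:7][N+:6]#[C:2]C)C1CCC1` has an open chain in which C2, N6, N7, C5 and C3 run in sequence, five atoms in all. C2 is joined to N6 by a triple bond. N6 carries a formal positive charge and N7 a formal negative charge, and the two nitrogen atoms share a single bond. N7 is joined to C5 by a single bond, and C5 is joined to C3 by a double bond.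

Now take the changes along that chain. The C2-N6 bond is drawn triple in the reactant and double in the product. N7-C5 rises to a double bond. C5-C3 drops to a single bond. N7-N6 is drawn single on both sides, so the drawn structures show no change in it. The new bond C2-C3 links the two ends of the chain, so a ring closes, and both formal charges are gone from the drawing.

The product `CC1=NN=C(C2CCC2)C1` is neutral as drawn and contains a five-membered ring with two adjacent nitrogen atoms. A methylene group lies between two ring carbons, and each of these carbons is doubly bonded to a nitrogen atom.

As for what sits at the reacting atoms, C2 bears a methyl group. C3, at the other end of the new bond, bears two hydrogen atoms and no other group. C5, next to C3, bears a cyclobutyl group, attached through one carbon of its four-membered ring. N6 and N7 bear no substituent. The bonds within the methyl and cyclobutyl groups appear unchanged on both sides of the drawing.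

The structures give the bonds at the two ends of the path and stop there. How far has C2-C3 come at the saddle point of this step, and where does that place the step among others of its class?

At B3LYP-D3(BJ)/def2-SVP in the gas phase: electronic energies, counted from the minimum at the reactant end of the path; a bond's progress is the share made of its change in Wiberg bond order between the path's two ends.

17.6 kcal/mol is the barrier, -40.6 kcal/mol the reaction energy.

The saddle point has C2-C3 at 2.42 Å (bond order 0.32).

There the forming bond has come 26% of its way; in its class, 104 steps computed alike, the median is 26% and eight of ten lie between 25% and 28%: this step lies at that median.

Halved at the median of their reaction energies, -39.9 kcal/mol, these steps show a median of 26% at the saddle points of the more downhill half and of 27% in the other half: within a point of each other: in this class the two halves do not part; this step is of the more downhill half.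

The 154 classes computed alike, cut in three by their median reaction energies: in the most downhill third (-108.0 kcal/mol to -35.0 kcal/mol) the classes' saddle points lie at a median of 26%, in the middle third at 39%, in the third at the uphill end (-10.0 kcal/mol to +38.3 kcal/mol) at 51%; this step's class, at -39.9 kcal/mol, is of the first third; for related steps textbooks know this direction, the more downhill the earlier the saddle point, as the Hammond postulate.

On a next step of this step's class allow for 2 points to either side of the class's median: eight of ten or more of its steps lie within that. With the geometries unchanged, a better level, ωB97M-V/def2-TZVP, gives this step a reaction energy of -51.0 kcal/mol. At ωB97M-V/def2-TZVP the median reaction energy for this step's class would be about -51 kcal/mol in place of -39.9 kcal/mol.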